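Student: In `C=C(/C=C\C)c1ccc(OC)cc1`, where does the hydrogen of the methyl group go, and how high is the hill it has to cross?

Tutor: Let us begin with what the drawing shows. With labels the reactant is `COc1ccc([C:3](=[CH2:1])/[CH:5]=[CH:8]\[CH3:2])cc1`. C3 carries the methoxyphenyl ring and is doubly bonded to the terminal methylene carbon C1. C3 is also joined to C5, which is doubly bonded to C8, and C8 bears the methyl carbon C2 with the hydrogen H2. The chain of carbons therefore runs C1, C3, C5, C8, C2. In the product, `COc1ccc(/[C:3]([CH3:1])=[CH:5]/[CH:8]=[CH2:2])cc1`, the former H2 stands on C1, which has become a methyl group on C3. Reading the two drawings side by side gives the list of changes. H2-C2 breaks. H2-C1 forms. C3-C1 drops to a single bond and C8-C5 drops to a single bond. C5-C3 rises to a double bond and C2-C8 rises to a double bond. The ring and its methoxy group are drawn the same on both sides.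

A forecaster who saw only these structures went on as follows. The forecaster reasoned that reactant and product, both conjugated dienes carrying the same ring, should lie close in energy. It reasoned that the hydrogen would be shared between C1 and C2 while the double bonds shift, so the transition state should sit midway. The two bonds to H2 were expected to change together. The forecaster argued that a strong bond from carbon to hydrogen would have to be partly given up with only partial repayment, so the shift should be costly. It thought that the ring on C3 could ease the climb somewhat. The forecaster pictured one smooth passage, and it expected no intermediate on the way.

Now we walk along the computed path. Two conventions are needed for that: unless something else is named, an energy here is an electronic energy at B3LYP-D3(BJ)/def2-SVP in the gas phase, and a barrier is counted from the minimum at the reactant end of the path, and bond orders are Wiberg bond orders in the IAO basis.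

Look at H2 and its two carbon neighbours on the way up: at 26% of the stretch of the path in which the bonds change the electronic energy at B3LYP-D3(BJ)/def2-SVP in the gas phase is 22.1 kcal/mol above the minimum at the reactant end of the path, with H2-C1 at 1.77 Å (bond order 0.13), H2-C2 at 1.14 Å (0.81).

The next thing to ask is where the top lies and how high it is. The summit of this path stands for a barrier of 32.1 kcal/mol in electronic energy above the minimum at the reactant end of the path at B3LYP-D3(BJ)/def2-SVP in the gas phase. A single-point energy on the same geometries yields a barrier of 36.7 kcal/mol in electronic energy above the minimum at the reactant end of the path at ωB97M-V/def2-TZVP//B3LYP-D3(BJ)/def2-SVP in the gas phase. Regarding the height, the blind forecast of 33.0 kcal/mol for the barrier in electronic energy above the minimum at the reactant end of the path at B3LYP-D3(BJ)/def2-SVP in the gas phase lies 0.9 kcal/mol over the calculated value and counts as a hit. As to the place of the summit, the blind forecast that the transition state would be central holds: judged by how far the bond changes have come, the transition state is central.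

What about the sequence of the two bonds to H2? The forecast that the two bonds would change together along the path is left without a verdict here.

Then comes the question of how the path is built. The forecast that the path would run in one stage holds: the path has a single stage.

Finally, look again at H2 and its two carbons near the product end: at 95% of the stretch of the path in which the bonds change the electronic energy at B3LYP-D3(BJ)/def2-SVP in the gas phase is 13.9 kcal/mol above the minimum at the reactant end of the path, with H2-C1 at 1.11 Å (bond order 0.89), H2-C2 at 2.01 Å (0.06).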